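Two bonds have to change hands in `Fc1cccc([C@H:3]([CH:7]=[CH2:1])[O:6][C:4]#[N:5])c1>>Fc1cccc(/[CH:3]=[CH:7]\[CH2:1][N:5]=[C:4]=[O:6])c1`: N5-C1 has to be made and O6-C3 has to be broken. As drawn, from left to right, this step is a [3,3]-sigmatropic rearrangement of an allylic cyanate or thiocyanate to an isocyanate or isothiocyanate.

The starting material, `[CH2:1]=[CH:7][C@H:3]([O:6][C:4]#[N:5])c1cccc(F)c1`, is built around C3. That carbon holds a hydrogen, the oxygen O6, a vinyl group made of C7 and C1, and a benzene ring. The ring carries one fluorine, meta to C3, so the fluorine sits on no reacting atom. C3 is drawn as a stereocentre, the one stereocentre in the molecule. C7 carries one hydrogen and C1, the terminal carbon of the vinyl group, carries two. O6 is joined to the cyano group, C4 triple-bonded to N5, and those two atoms carry nothing else.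

Now walk round the reacting atoms. N5, at the end of the cyano group, is joined to C1, at the end of the vinyl group, and N5-C1 is the new bond. O6-C3 is lost in the same step, so the oxygen stays on C4 alone and C3 gives up its one bond to a heteroatom. Besides those two, four bonds change order. C4-O6 rises to a double bond, and N5-C4 goes from a triple bond to a double bond. On the carbon side, C3-C7 rises to a double bond and C7-C1 drops to a single bond. At the saddle point the reacting atoms C1, C7, C3, O6, C4 and N5 form a ring of six atoms.

What comes out, `[O:6]=[C:4]=[N:5][CH2:1]/[CH:7]=[CH:3]\c1cccc(F)c1`, reads quite differently. Its chain runs from the benzene ring through C3 and C7 to C1, and C1 is now a methylene group between C7 and N5. The isocyanate unit, N5, C4 and O6, stands at the end of that chain. C3 holds the benzene ring, one hydrogen and the double bond to C7, so it is a stereocentre no longer. That double bond is drawn with the benzene ring and C1 on the same side. The ring and its fluorine are untouched, with the fluorine still meta to C3.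

At B3LYP-D3(BJ)/def2-SVP in the gas phase: electronic energies, counted from the minimum at the reactant end of the path; a bond's progress is the share made of its change in Wiberg bond order between the path's two ends. 11.0 kcal/mol up to the saddle point, -32.3 kcal/mol from end to end of the path. At the saddle point N5-C1 measures 2.56 Å (bond order 0.14) and O6-C3 measures 2.04 Å (bond order 0.33). 37%: so far, on the mean, the two forming and breaking bonds have come at the saddle point; over 162 steps of the class, computed alike, the median is 38%, and the middle eight tenths run from 34% to 41%: this step lies inside that span. These steps split at their median reaction energy, -29.8 kcal/mol: the more downhill half has its saddle points at a median of 36%, the other half at 40%: in this class the bonds have come less far at the saddle points of the more downhill steps; this step is of the more downhill half. The 87 classes computed alike, cut in three by their median reaction energies: in the most downhill third (-107.9 kcal/mol to -31.5 kcal/mol) the classes' saddle points lie at a median of 27%, in the middle third at 39%, in the third at the uphill end (-9.5 kcal/mol to +39.7 kcal/mol) at 51%; this step's class, at -29.8 kcal/mol, is of the middle third; for related steps textbooks know this direction, the more downhill the earlier the saddle point, as the Hammond postulate. On a next step of this step's class allow for 4 points to either side of the class's median: eight of ten or more of its steps lie within that; less far the more downhill that next step is.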